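`Fc1cccc([C:9]#[N+:5][O-:1])c1.C[C:4]#[C:7]CO>>C[c:4]1[o:1][n:5][c:9](-c2cccc(F)c2)[c:7]1CO`

`CC(C)[C:9]#[N+:5][O-:1].C[C:4]#[C:7]CO>>CC(C)[c:9]1[n:5][o:1][c:4](C)[c:7]1CO`

The two reactions shown share their class: either one, taken from left to right as drawn, is a 1,3-dipolar cycloaddition of a nitrile oxide to an alkyne.

One group separates the two structures: the group on C9 is 3-fluorophenyl in the 3-fluorophenyl member and isopropyl in the isopropyl member. The left-hand side of each member holds two molecules. One is a nitrile oxide, the chain C9, N5, O1, with a positive formal charge on N5 and a negative one on O1. The other, common to both members, is an alkyne, whose triple bond joins C4, which carries a methyl group, to C7, which carries a hydroxymethyl group. The right-hand side of each member holds one molecule, an isoxazole with a five-membered ring. The ring atoms are O1, N5, C9, C7 and C4. The right-hand side has two bonds that the left-hand side lacks: C9-C7 and O1-C4. The triple bonds C9-N5 and C7-C4 are gone, each of these atom pairs now being joined by a ring bond, and the formal charges on N5 and O1 are gone as well. The changed group is bonded directly to C9 on both sides, and C9 is an atom whose bonds change: on the left-hand side it is the carbon end of the nitrile oxide, on the right-hand side the ring carbon between N5 and C7. In the 3-fluorophenyl member, the group's carbon bonded to C9 belongs to a six-membered ring, and the fluorine is further off, at the ring position next but one to that carbon. In the isopropyl member, the group's carbon bonded to C9 carries two methyl groups.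

Either member's reaction energy is a difference between the separate, relaxed molecules of the two sides: right-hand side less left-hand side; only the level changes; the reaction energies stay electronic and in the gas phase; structures are not part of the comparison: reactants and products are those optimised at B3LYP-D3(BJ)/def2-SVP for both levels; a difference of 1.0 kcal/mol or less is too close to call; above that, the lower reaction energy is the more negative or less positive one. The reaction energies at M06-2X/def2-TZVP are -80.6 kcal/mol (the 3-fluorophenyl member) and -79.1 kcal/mol (the isopropyl member); the two differ by 1.5 kcal/mol, with the 3-fluorophenyl member the lower. At ωB97M-V/def2-TZVP the reaction energy of the 3-fluorophenyl member is -86.2 kcal/mol and that of the isopropyl member -84.7 kcal/mol, so that the 3-fluorophenyl member lies 1.5 kcal/mol lower. The difference, the isopropyl member's reaction energy less the 3-fluorophenyl member's, is itself a reaction energy: that of a formal exchange, the isopropyl member's reaction run forwards and the 3-fluorophenyl member's run backwards. As the level changes, the 3-fluorophenyl member's reaction energy shifts by -5.6 kcal/mol, the isopropyl member's by -5.6 kcal/mol; the difference is +1.5 kcal/mol both times: unchanged to the tenth. Within the class (245 counted pairs from 172 reactions), the median sizes are 4.9 kcal/mol for the shift of a reaction energy and 0.2 kcal/mol for the change of a difference; in eight pairs out of ten the change stays at 0.6 kcal/mol or less; a lower member can be named at M06-2X/def2-TZVP in 154 pairs: at ωB97M-V/def2-TZVP the same member is lower in 141, the other in none, and the call is too close in 13; the pairs counted for the class include this pair. On a further pair from this class, carry the difference at M06-2X/def2-TZVP over unchanged; eight times out of ten the difference at ωB97M-V/def2-TZVP lies within 0.6 kcal/mol of that; of the 154 ranked pairs the ranking survives in 141; for a single reaction energy the median shift is 4.9 kcal/mol: at least twice a difference's 0.2 kcal/mol; whether either level is right in itself, these counts do not say. In this pair the difference is the same to the tenth at both settings, within the rule's 0.6 kcal/mol; and the 3-fluorophenyl member keeps the lower reaction energy from M06-2X/def2-TZVP to ωB97M-V/def2-TZVP.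

How often such an estimate holds was counted on some computed cases of the class; for further cases it may hold less often.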